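On the left of `Fc1ccc([C:3]#[N+:1][CH2-:2])cc1.C[C:9]#[C:5]c1ccco1>>C[C:9]1=[C:5](c2ccco2)[CH2:2][N:1]=[C:3]1c1ccc(F)cc1`, a para-fluorophenyl group sits on C3, N1 stands between C3 and C2, and C2 bears two hydrogens; in the other molecule, C9 bears a methyl group and C5 a furyl group.

The step drawn here, read from left to right, is a 1,3-dipolar cycloaddition of a nitrile ylide to an alkyne.

The ylide, `[CH2-:2][N+:1]#[C:3]c1ccc(F)cc1`, has a chain of three atoms attached to its benzene ring: C3 is a carbon with a triple bond to N1, N1 carries a formal positive charge, and C2 is a methylene end with a formal negative charge. The fluorine stands para to C3 on the benzene ring, and that ring is drawn the same on both sides.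

The alkyne, `C[C:9]#[C:5]c1ccco1`, has its triple bond between C9 and C5. C9 carries the methyl group and no hydrogen. C5 carries the furan ring, joined through the ring carbon next to the oxygen. The furan ring has five atoms, one of them oxygen, and it too is drawn the same on both sides.

Two bonds form, and both are carbon-carbon bonds. C3-C9 forms between the aryl-bearing carbon of the ylide and the methyl-bearing carbon of the alkyne. C2-C5 forms between the methylene end of the ylide and the furyl-bearing carbon of the alkyne. C9-C5 is drawn as a triple bond on the left and as a double bond on the right. The carbon-nitrogen triple bond of the ylide is drawn as a double bond on the right.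

The product, `C[C:9]1=[C:5](c2ccco2)[CH2:2][N:1]=[C:3]1c1ccc(F)cc1`, is a neutral five-membered ring of C3, N1, C2, C5 and C9 with no formal charges. The ring holds one carbon-nitrogen double bond at the aryl-bearing carbon and one carbon-carbon double bond between the carbons with the methyl and furyl groups, and C2 is now a ring methylene with its two hydrogens.

B3LYP-D3(BJ)/def2-SVP for energies, geometries and harmonic frequencies alike, ideal gases at 298.15 K and 1 atm each; in this class two molecules meet at the saddle point, and barriers count from the separated molecules. From electronic to Gibbs free energy a barrier adds three changes: zero-point energy, thermal enthalpy, and entropy times minus the temperature. This reaction's barrier: 5.5 kcal/mol in electronic energy, 18.5 kcal/mol in free energy; the correction is +13.0 kcal/mol. The entropy term alone comes to +12.4 kcal/mol: at the saddle point two molecules move as one unit, and free motion has turned into vibration. In the 31 reactions counted for this class the median correction is +12.4 kcal/mol, four in five from +11.3 kcal/mol to +13.9 kcal/mol; here it lies inside that range. For a further reaction of the class: its electronic barrier plus 12.4 kcal/mol, margin 1.5 kcal/mol: enough in at least four of five counted reactions. Here: 17.9 kcal/mol by the sum, 18.5 kcal/mol by the calculation: 0.6 kcal/mol apart, inside the margin.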